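`FC(F)[C:9]#[N+:5][S-:7].N#CC/[N:1]=[CH:2]/c1ccccc1`

A difluoromethyl group sits on C9 of one reactant, and a phenyl ring sits on C2 of the other, next to N1 with its cyanomethyl group: `FC(F)[C:9]#[N+:5][S-:7].N#CC/[N:1]=[CH:2]/c1ccccc1>>N#CC[N:1]1[S:7][N:5]=[C:9](C(F)F)[C@@H:2]1c1ccccc1`. As drawn, from left to right, this step is a 1,3-dipolar cycloaddition of a nitrile sulfide to an imine. This way round is one of two ways in which these two partners could add; calculation alone does not settle which way such partners take in an experiment. The nitrile sulfide `FC(F)[C:9]#[N+:5][S-:7]` is a neutral molecule with separated formal charges: N5 bears the positive one, and S7, at the end of the chain, bears the negative one. C9 is tied to N5 by a triple bond as drawn. The imine `N#CC/[N:1]=[CH:2]/c1ccccc1` has a double bond between C2 and N1, and it is drawn with the phenyl ring and the cyanomethyl group on opposite sides of that bond. C2 bears one hydrogen, and N1 bears none. The product `N#CC[N:1]1[S:7][N:5]=[C:9](C(F)F)[C@@H:2]1c1ccccc1` is a single molecule whose five-membered ring runs through N1, S7, N5, C9 and C2. Every atom of the two reactants stands in it. Two bonds form: C9-C2 joins the nitrile carbon to the imine carbon, and S7-N1 joins the sulfur to the imine nitrogen. No bond is lost outright. C9-N5, triple on the reactant side, is drawn double on the product side, and C2-N1 drops to a single bond. N5 and S7 carry no formal charge in the product. C2 is a stereocentre there, drawn in one configuration. Both reaction energies are differences between the separate, relaxed molecules of the two sides, product side less reactant side; energies, geometries and harmonic frequencies alike come from B3LYP-D3(BJ)/def2-SVP, gas phase; throughout this class two molecules become one. This step's reaction energy: -31.1 kcal/mol in electronic energy, -27.9 kcal/mol with zero-point energy; the correction is +3.2 kcal/mol. Zero-point energy is what vibrations hold even at absolute zero; where two molecules join, part of their translation and rotation turns into new vibrations, which add to the product side's zero-point energy. Across all classes, over 22,029 computed steps in which two molecules become one (none larger than 28 non-hydrogen atoms), around a median of +4.5 kcal/mol, four in five of the corrections lie from +3.4 kcal/mol to +5.6 kcal/mol; without a class to go by, the estimate is the electronic reaction energy plus 4.5 kcal/mol, give or take 1.1 kcal/mol. That count is mostly of cycloadditions, though, and a whole class of any kind can lie outside its margin. In this one class 69 steps are counted: median correction +3.9 kcal/mol, four fifths of them between +3.4 kcal/mol and +4.7 kcal/mol; this step's own correction lies under that range. With the class known, add 3.9 kcal/mol to a further step's electronic reaction energy to get the one with zero-point energy, with a margin of 0.8 kcal/mol, as far as that range reaches from the median; such a margin covers the correction alone and says nothing of how accurate either reaction energy is. For this step the coarser estimate is -26.6 kcal/mol, the computed value -27.9 kcal/mol: 1.3 kcal/mol away, outside the coarser rule's margin of 1.1 kcal/mol. By the class's rule the estimate is -31.1 kcal/mol plus 3.9 kcal/mol, or -27.2 kcal/mol: a gap of 0.7 kcal/mol to the computed -27.9 kcal/mol, inside that rule's margin of 0.8 kcal/mol; the nearer estimate is the class's; since the class's margin is the longer side of the class's range, a step beyond the end nearer the median can still lie inside that margin. B3LYP-D3(BJ)/def2-SVP puts this step's electronic reaction energy too high: on the same geometries ωB97M-V/def2-TZVP gives -40.1 kcal/mol.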